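Start with what you can read off the two molecules as drawn, `C/[N+:9]([O-:7])=[CH:8]/c1cccc(Cl)c1` and `CS[C:2]#[CH:4]`. Take the nitrone. Its carbon end, C8, carries one hydrogen and a phenyl ring with a chlorine in the meta position. N9 is double-bonded to C8, carries a methyl group and holds O7; N9 bears the formal positive charge and O7 the formal negative one. Now the alkyne. What sits on its triple bond? C2 carries a methylthio group, and C4 carries one hydrogen. You can see at once that the two ends of that triple bond are different.

What has to happen? Two bonds form, one from C8 and one from O7, each to an end of the triple bond, and a ring of five atoms closes. You have two ways of joining the ends, and that is the fork. On the substituted carbon at carbon path, drawn as `C/[N+:9]([O-:7])=[CH:8]/c1cccc(Cl)c1.CS[C:2]#[CH:4]>>CS[C:2]1=[CH:4][O:7][N:9](C)[C@H:8]1c1cccc(Cl)c1`, C8-C2 forms and O7-C4 forms, giving `CSC1=CON(C)[C@H]1c1cccc(Cl)c1`. On the substituted carbon at oxygen path, drawn as `C/[N+:9]([O-:7])=[CH:8]/c1cccc(Cl)c1.CS[C:2]#[CH:4]>>CS[C:2]1=[CH:4][C@@H:8](c2cccc(Cl)c2)[N:9](C)[O:7]1`, C8-C4 forms and O7-C2 forms, giving `CS[C:2]1=[CH:4][C@@H:8](c2cccc(Cl)c2)[N:9](C)[O:7]1`. On either path C8-N9 drops to a single bond and C2-C4 drops to a double bond. The carbon that holds the methylthio group, C2, ends up bonded to C8 on one path and to O7 on the other.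

What would someone guess from the structures alone? The forecaster reasoned that the sulfur lone pair would push electron density onto C4. It reasoned that C4 would be the nucleophilic end of the alkyne. The forecaster thought that the chlorine would make C8 somewhat more electrophilic. The forecaster argued that C4 should pair with C8 and that O7 should close onto C2. It expected positive character at C2 to spread onto sulfur. The forecaster reasoned that the unsubstituted C4 should meet the aryl-bearing C8 while the sulfur-bearing C2 should meet the small oxygen. The forecaster argued that the rival path would bring two substituted centres together and would join the nucleophilic C4 to oxygen in a mismatch. The forecaster expected that the substituted carbon at oxygen path would have the lower barrier. The forecaster judged that the preference would be a clear one and would be no near tie.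

Now the energies. The level is ωB97M-V/def2-TZVP//B3LYP-D3(BJ)/def2-SVP in the gas phase, the energies are given in electronic energy and a barrier is counted from the separated molecules, unless something else is named. On the ordering of the two paths, the blind forecast that the substituted carbon at oxygen path would have the lower barrier does not hold: the barrier in electronic energy above the separated molecules at ωB97M-V/def2-TZVP//B3LYP-D3(BJ)/def2-SVP in the gas phase on the substituted carbon at carbon path, 12.3 kcal/mol, is lower than that on the substituted carbon at oxygen path, 14.4 kcal/mol. The blind forecast of 4.0 kcal/mol for the gap by which the substituted carbon at oxygen path would lie below the other, both barriers taken in electronic energy above the separated molecules at ωB97M-V/def2-TZVP//B3LYP-D3(BJ)/def2-SVP in the gas phase, came out 6.1 kcal/mol too large.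

Set side by side, the barrier in electronic energy above the separated molecules at ωB97M-V/def2-TZVP//B3LYP-D3(BJ)/def2-SVP in the gas phase of the substituted carbon at oxygen path lies 2.1 kcal/mol above that of the substituted carbon at carbon path. With that gap in hand, the substituted carbon at carbon path is favoured over the substituted carbon at oxygen path, of the paths computed.

What do the two saddle points look like? At each transition state the reacting atoms form a ring of five atoms. Open the optimised structure of one path and you read C8-C2 at 2.29 Å and O7-C4 at 1.98 Å at the transition state of the substituted carbon at carbon path. For the other, the calculation has C8-C4 at 2.11 Å and O7-C2 at 2.22 Å at the transition state of the substituted carbon at oxygen path. Keep your eye on the labels as you compare them: C8 meets C2 on one path and C4 on the other.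

You will want charges next, and here is the convention: charges are IAO charges and bond orders are Wiberg bond orders in the IAO basis, at B3LYP-D3(BJ)/def2-SVP. How far have the two paths come at that point? The transition state is early in both paths.

Where does the charge sit? Start at the oxygen: the charge on O7 at the transition state of the substituted carbon at oxygen path, -0.44 e, is more negative than that at the transition state of the substituted carbon at carbon path, -0.40 e. At the nitrone carbon, the charge on C8 at the transition state of the substituted carbon at carbon path, -0.03 e, and that at the transition state of the substituted carbon at oxygen path, -0.03 e, are about the same. On the alkyne side you find a charge of -0.27 e on C2 at the transition state of the substituted carbon at carbon path and a charge of -0.17 e on C4. The other path has a charge of -0.28 e on C4 at the transition state of the substituted carbon at oxygen path and a charge of -0.17 e on C2.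

What about the two ring products? The reaction energy in electronic energy between the separate, relaxed molecules of the two sides at ωB97M-V/def2-TZVP//B3LYP-D3(BJ)/def2-SVP in the gas phase on the substituted carbon at oxygen path, -47.4 kcal/mol, is higher than that on the substituted carbon at carbon path, -48.8 kcal/mol.

One last check: what do the barriers look like with the method that supplied the geometries? The barrier in electronic energy above the separated molecules at B3LYP-D3(BJ)/def2-SVP in the gas phase on the substituted carbon at carbon path, 8.0 kcal/mol, is lower than that on the substituted carbon at oxygen path, 9.3 kcal/mol.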